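Student: When `N/[CH:8]=[C:6](O)/[CH:5]=[N:9]\N` closes to `N[C@H]1C(O)=CN1N`, what does the path between them look like, and where along it is the top?

Tutor: Start with the ring of atoms in which the bonds change. It has four members: N9, C5, C6 and C8. With the labels written in, the reaction is `N/[N:9]=[CH:5]\[C:6](O)=[CH:8]\N>>N[N:9]1[CH:5]=[C:6](O)[C@@H:8]1N`. In the reactant these four atoms are a chain. N9 is doubly bonded to C5, C5 is singly bonded to C6, and C6 is doubly bonded to C8. N9 carries an amino group, C6 carries the hydroxyl group, and C8 carries the other amino group. The two ends of the chain, C8 and N9, are not bonded to each other.

Now read the product. C8-N9 forms, and this is the one new bond, so the chain becomes a four-membered ring. C6-C8 drops to a single bond. C6-C5 rises to a double bond. C5-N9 drops to a single bond. No bond breaks outright; the two double bonds of the chain are replaced by one double bond in the middle and one new single bond across the ends.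

That leaves three questions. How high is the barrier? Where on the path does the transition state lie? Do the four bonds change in one go or in separate phases?

Two conventions are needed to follow the path. For the energies, what follows is electronic energy at B3LYP-D3(BJ)/def2-SVP in the gas phase wherever nothing else is named, with each barrier counted from the minimum at the reactant end of the path. For the bonding, bond orders are Wiberg bond orders in the IAO basis and charges are IAO charges.

Look at the two chain ends near the start of the stretch, and ask how close C8 and N9 stand there: 4% into the stretch of the path in which the bonds change, the electronic energy at B3LYP-D3(BJ)/def2-SVP in the gas phase stands at 40.1 kcal/mol above the minimum at the reactant end of the path; C8-N9 is 2.51 Å long (bond order 0.13).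

Next, look for the top of the path. According to the calculation, the transition state comes at 43% of the stretch of the path in which the bonds change, and judged by how far the bond changes have come, the transition state is central. The height of that top is a barrier in electronic energy above the minimum at the reactant end of the path at B3LYP-D3(BJ)/def2-SVP in the gas phase that comes to 54.7 kcal/mol. A single-point energy on the same geometries gives a barrier in electronic energy above the minimum at the reactant end of the path at ωB97M-V/def2-TZVP//B3LYP-D3(BJ)/def2-SVP in the gas phase that comes to 55.6 kcal/mol.

As for the new bond itself, C8-N9 is half changed at 46% of the stretch of the path in which the bonds change. On the question of phases, along the path the bonds change in one stage.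

What remains is the far end of the stretch. Look again at the distance between C8 and N9, now the ring-closing bond of the product, and at the energy there: 99% into the stretch of the path in which the bonds change, the electronic energy at B3LYP-D3(BJ)/def2-SVP in the gas phase stands at 37.1 kcal/mol above the minimum at the reactant end of the path; C8-N9 is 1.64 Å long (bond order 0.82).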